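The forecaster thought at once about the four-membered ring on our board. Let us write the whole step out, left to right: `O=[C:7]1[CH2:5][C@H:8](c2ccc(C(F)(F)F)cc2)[CH2:9]1>>O=[C:7]=[CH2:5].FC(F)(F)c1ccc([CH:8]=[CH2:9])cc1`. As drawn, from left to right, this step is a [2+2] cycloreversion of a cyclobutanone to a ketene and an alkene.

We read the left side slowly. C7 carries the carbonyl oxygen and is joined to C5 and C9. C8 is joined to C5 and C9 as well, and it bears the aryl ring with its trifluoromethyl group in the para position. On the right we have the ketene, made of C5, C7 and the oxygen, and the alkene, made of C8, C9 and the aryl ring. So C5-C8 and C9-C7 break, C5-C7 rises to a double bond and C8-C9 rises to a double bond.

The forecaster reasoned that a thermal four-centre fragmentation of this kind would avoid a symmetric arrangement, and that the two bonds would break to very different extents at the transition state. It reasoned that partial radical or cationic character at C8 would spread into the aryl ring. It thought that the trifluoromethyl group would take little of this benefit away. It expected C5 to pick up enolate-like character as C5-C8 stretched. It concluded that both effects should push C5-C8 to lengthen well ahead of C9-C7. The forecaster argued that C9-C7 would form first in the reverse addition and should therefore be the last to let go. It expected C9-C7 to stay only partly stretched at the saddle point, and it guessed one length for each of the two bonds.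

The forecaster judged that the energy set free by opening the unsubstituted ring would not pay for breaking two carbon-carbon sigma bonds before the new pi bonds had formed. It thought that benzylic help at C8 would bring the barrier down from that of the bare ring, while it still expected the step to cost energy overall. It guessed one figure for the barrier from these two considerations. The forecaster concluded that the transition state would be central, with one bond nearly gone and the other partly stretched. It reasoned that the energy cost of the products should pull the saddle point toward them as well.

Now we leave the drawings and open the calculation at the saddle point. The optimised structure there has a single imaginary frequency of 239i cm-1.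

Consider C5-C8, the bond between the carbon next to the carbonyl and the carbon with the aryl ring. The path begins with C5-C8 at 1.57 Å at the reactant end of the path and arrives at C5-C8 at 2.77 Å at the transition state. The forecast of 2.40 Å for C5-C8 is 0.37 Å shorter than the calculated value.

On the other side of the ring we look at C9-C7. Here the computed path begins with C9-C7 at 1.53 Å at the reactant end of the path and arrives at C9-C7 at 1.72 Å at the transition state. For the bond at the carbonyl carbon, the forecast of 1.90 Å for C9-C7 is 0.18 Å longer than the calculated value.

Next we want the bonding itself, and for that we fix a convention: the charges are IAO charges and the bond orders are of Wiberg's kind, in the IAO basis, at B3LYP-D3(BJ)/def2-SVP. The two breaking bonds stand at a bond order of 0.20 for C5-C8 at the transition state and a bond order of 0.65 for C9-C7. The other two bonds on our list carry a bond order of 1.46 for C5-C7 and a bond order of 1.25 for C8-C9. How far has each breaking bond come on its way? C5-C8 has covered 79% of the way to its product bond order, while C9-C7 has covered 32% of the way to its product bond order. On average the two breaking bonds stand at 56% of their change in bond order, with a synchronicity of 0.58 at the transition state. The blind forecast that the transition state would be central holds: the saddle point is central.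

What does the motion at the saddle point look like? C5-C8 makes up 14% of the stretching of the two breaking bonds in the imaginary mode, and C9-C7 makes up 86% of the stretching of the two breaking bonds in the imaginary mode. We write two charges on the board as well, for the atoms of that second bond. The carbonyl carbon goes from a charge of 0.39 e on C7 at the reactant end of the path to a charge of 0.33 e on C7 at the transition state. Its methylene partner goes from a charge of -0.31 e on C9 at the reactant end of the path to a charge of -0.28 e on C9 at the transition state. Along the whole coordinate, the path runs in two stages through a single transition state, with no minimum between them.

Now the height of the climb. The level is ωB97M-V/def2-TZVP//B3LYP-D3(BJ)/def2-SVP in the gas phase and the energies are given in electronic energy, unless something else is named; a barrier is counted from the minimum at the reactant end of the path. Down the column of functionals on our board, the barrier in electronic energy above the minimum at the reactant end of the path in the gas phase, always with the saddle point and the minima on both sides as optimised at B3LYP-D3(BJ)/def2-SVP, comes to 40.8 kcal/mol at B3LYP-D3(BJ)/def2-SVP, 40.7 kcal/mol at B3LYP-D3(BJ)/6-31G(d), 49.8 kcal/mol at ωB97X-D/6-311+G(d,p), 49.4 kcal/mol at ωB97X-D/def2-TZVP and 49.8 kcal/mol at ωB97M-V/def2-TZVP. The blind forecast of 48.0 kcal/mol for the barrier in electronic energy above the minimum at the reactant end of the path at ωB97M-V/def2-TZVP//B3LYP-D3(BJ)/def2-SVP in the gas phase lies 1.8 kcal/mol under the calculated value and counts as a hit.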